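`[CoH:4]<-1(<-[C-]#[O+])(<-[C-:1]#[O+])(<-[CH:2](=[CH2:3]1)c1ccc(cn1)OC[C@H]1NCC1)<-[P:5](c1ccccc1)(c1ccccc1)c1ccccc1`

The change centres on cobalt, the hydrogen H4 on it and the vinyl group of a substituted pyridine: `[CoH:4]<-1(<-[C-]#[O+])(<-[C-:1]#[O+])(<-[CH:2](=[CH2:3]1)c1ccc(cn1)OC[C@H]1NCC1)<-[P:5](c1ccccc1)(c1ccccc1)c1ccccc1>>[Co:4](<-[C-:1]#[O+])(<-[C-]#[O+])([C@H:2]([CH3:3])c1ccc(cn1)OC[C@@H]1CCN1)<-[P:5](c1ccccc1)(c1ccccc1)c1ccccc1`. C3-H4 forms while Co4-H4 and Co4-C3 turn into an agostic contact. What happens here is an insertion of an alkene into a cobalt-hydrogen bond that gives the branched alkyl. In the starting complex Co4 holds triphenylphosphine and two carbon monoxide ligands, besides H4 and the vinyl group C2-C3 held side-on. The pyridine ring on C2 carries an azetidinylmethoxy group. Both energies and geometries rest on a neural network potential named OrbMol v2; OrbMol v2 aims to copy ωB97M-V/def2-TZVPD, and a small network taught at this level on like steps corrected both geometries and energies. At the start the alkene is already lined up with the bond from Co4 to H4. At the start P5 stands opposite H4 on Co4, and at the end it still stands opposite H4. Though it is not drawn, at the end H4 and C3 are still held by Co4, an agostic contact. The complex was taken as a singlet throughout.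

The forecaster saw the drawing, the kind of step, the method and a note on the starting form, but no number. The forecaster reasoned that H4 and the strongly donating P5 competed for the same metal orbital, which weakened and activated the Co4-H4 bond, and it judged the step easy, with no rotation cost to include. It judged that the carbon monoxide ligands made the hydride less hydridic, that the phosphine partly compensated, and that the electron-poor pyridyl ring on C2 made the alkene a good acceptor and helped stabilise the developing metal-carbon bond. It reasoned that moving H4 to C3 placed the metal on a crowded but electronically favourable carbon, and it treated the remote azetidine ether as a spectator. The forecaster expected the new carbon-hydrogen and metal-alkyl bonds to replace the metal-hydrogen and pi bonds with a mild gain, while an agostic contact from the new methyl group, or a side-on hold on the pyridyl ring or its nitrogen, recovered part of the lost stabilisation. It expected an early to central saddle, as it judged usual for hydride migrations on cobalt, with the hydrogen bridging the two centres and the metal-hydrogen bond stretched only slightly.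

Barriers count from the starting form, as gas-phase electronic energy. The path crosses a saddle point 1.4 kcal/mol above the start. The barrier is that of a single starting conformer. For the barrier the forecast was 8.0 kcal/mol, 6.6 kcal/mol too high. The end lies 2.3 kcal/mol below the start; the guess of -5.0 kcal/mol for end minus start was 2.7 kcal/mol too low. C3-H4 runs from 1.65 Å at the top of the barrier to 1.24 Å in the final form; the guess of 1.68 Å for C3-H4 at the transition state proved 0.03 Å too long. Co4-H4 is 1.49 Å at the top of the barrier, against 1.47 Å in the starting form and 1.61 Å in the final form; for Co4-H4 at the transition state the guess stood at 1.56 Å, 0.07 Å too long. Co4-C3 passes from 2.18 Å through 2.12 Å at the top of the barrier to 2.13 Å. C2-C3 stands at 1.40 Å at the top of the barrier, against 1.36 Å in the starting form and 1.46 Å in the final form. Co4-C2 is 2.10 Å at the top of the barrier and 2.00 Å in the final form. Co4-P5 is 2.21 Å in the starting form, 2.19 Å at the top of the barrier and 2.16 Å in the final form. In one direction, forward or back, the barrier lies near the error of the method. The electronic energies hold no zero-point energy, while a hydrogen moves in this step. One arrangement of the ligands was computed. No other reactive group of the molecule was tried. The other steps of the cycle were left out. Which carbon ends on cobalt was set by the drawing and not found by the calculation.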